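`[CuH:4]<-1(<-[C]2N(c3c(C)cc(C)cc3C)CCN2c2c(cc(C)cc2C)C)<-[CH2:2]=[CH:3]1CN(C)C(=O)[C@@]1(c2ccsc2)C[C@H]1CN`

Next to the metal sit the hydride H4 and the alkene C2-C3, which Cu4 holds side-on, along with one further ligand that stays on copper through the whole step. C2 is the terminal carbon of that alkene, a plain methylene, and C3 is the inner carbon, which carries the rest of the substrate. That rest is a chain ending in a tertiary amide of a cyclopropane acid, and the cyclopropane bears a thienyl group and an aminomethyl group.

Here is the step, from the alkene complex of copper hydride to the alkyl copper: `[CuH:4]<-1(<-[C]2N(c3c(C)cc(C)cc3C)CCN2c2c(cc(C)cc2C)C)<-[CH2:2]=[CH:3]1CN(C)C(=O)[C@@]1(c2ccsc2)C[C@H]1CN>>[Cu:4](<-[C]1N(c2c(C)cc(cc2C)C)CCN1c1c(C)cc(cc1C)C)[CH2:2][CH2:3]CN(C([C@@]1([C@@H](C1)CN)c1cscc1)=O)C`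

The ligands of Cu4 at the start include a dimesityl imidazolidinylidene carbene. As drawn, the step is an insertion of an alkene into a copper-hydrogen bond that leaves copper on the end carbon. As drawn, C3-H4 forms, and Cu4-H4 and Cu4-C3 break. In the end form C2-C3 is a single bond inside an alkyl chain.

The drawing leaves a few things open. Which way round does the alkene add, and did anything else in the substrate get a turn? The direction of addition was fixed by the drawing and not chosen by the calculation, and the direction that puts Cu4 on C3 is not told here. No other reactive group of the molecule was examined. What spin state does the complex carry? All three points were computed with paired spins, as a singlet. OrbMol v2 (a neural network potential) produced structures and energies; the potential was trained to reproduce ωB97M-V/def2-TZVPD, and geometries and energies carry a correction from a small network, which learned at that level from related steps but from none that leave copper on the end carbon.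

What happens to the bonds around copper on the way to the transition state? Start with the hydride. Cu4-H4 runs from 1.57 Å in the first minimum to 1.61 Å in the transition structure. C3-H4 is 1.57 Å at the transition state. Now take the alkene and its hold on the metal. C3-C2 moves from 1.38 Å in the first minimum to 1.45 Å at the saddle point. Cu4-C3 is 2.05 Å both in the first minimum and at the transition state. What of the second minimum? Bond lengths at the end are left out, as too few were checked.

And what does the step cost in energy? Values are gas-phase electronic energy, measured from the starting form. Getting from the alkene complex to the transition state takes a 15.9 kcal/mol barrier. One initial conformer lies behind the barrier. The alkyl copper, once formed, faces an activation barrier of 33.4 kcal/mol for the way back. The step ends 17.5 kcal/mol below its start. Keep one thing in mind: the electronic energies hold no zero-point energy, and a hydrogen moves in this step.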